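`c1cc(-c2ccoc2)[n:6][c:3]([N:4]=[N+:9]=[N-:1])c1>>c1cc(-c2ccoc2)[n:6]2[n:1][n:9][n:4][c:3]2c1`

`c1ccc(Oc2ccc[c:3]([N:4]=[N+:9]=[N-:1])[n:6]2)cc1>>c1ccc(Oc2ccc[c:3]3[n:4][n:9][n:1][n:6]23)cc1`

Read from left to right, both reactions drawn here are of one class: each is an azide-tetrazole ring closure.

Note to self: one thing differs between the two structures, the group on the pyridine ring. The 3-furyl member carries a 3-furyl group there, a five-membered ring of four carbons and one oxygen, bonded to the pyridine through a carbon that has no bond to that oxygen. The phenoxy member carries a phenoxy group, a benzene ring tied to the pyridine through an oxygen atom.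

Everything else is common to both members. Each reactant is a pyridine with an azide chain on C3, a ring carbon next to the ring nitrogen N6. The chain runs C3, N4, N9, N1, with a formal plus charge on N9 and a formal minus charge on N1. The changed group sits on the other ring carbon next to N6: it is on no reacting atom itself, but directly beside N6, an atom that gains a bond.

The chain end bonds back onto the ring: N6-N1 forms, and no bond breaks as drawn. C3-N4 gains double-bond character. Each product has no formal charges and is a fused bicycle: a five-membered tetrazole ring of C3, N4, N9, N1 and N6, four nitrogens and one carbon, sharing C3 and N6 with the six-membered ring. The 3-furyl or phenoxy group stays on its carbon beside N6.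

A barrier means, for both members, the height above the reactant at its lowest located minimum; all barriers here are electronic energies in the gas phase; a gap is called only where it is larger than 1.0 kcal/mol; one set of geometries, from B3LYP-D3(BJ)/def2-SVP, serves both levels.

The barriers at B3LYP/def2-SVP are 20.7 kcal/mol for the 3-furyl member and 25.2 kcal/mol for the phenoxy member; the 3-furyl member's is the lower by 4.5 kcal/mol.

The 3-furyl member comes to a barrier of 19.6 kcal/mol at B3LYP-D3(BJ)/def2-SVP, the phenoxy member to one of 23.7 kcal/mol; the 3-furyl member's is the lower by 4.1 kcal/mol.

Going from B3LYP/def2-SVP to B3LYP-D3(BJ)/def2-SVP, the barrier of the 3-furyl member moves by -1.1 kcal/mol, that of the phenoxy member by -1.5 kcal/mol; the gap between the two, counted as the phenoxy member's barrier less the 3-furyl member's, changes from +4.5 kcal/mol to +4.1 kcal/mol, by 0.4 kcal/mol.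

Taking the counted pairs of the class together, 424 pairs of 368 reactions, barriers move by 0.6 kcal/mol in the median, gaps by 0.1 kcal/mol, each taken without its sign; in eight of ten pairs the gap moves by 0.1 kcal/mol at most; where the gap is called at B3LYP/def2-SVP, in 86 pairs, the order holds at B3LYP-D3(BJ)/def2-SVP in 79, turns in none and is too close to call in 7; this pair is among those counted.

For a further pair of this class, the gap at B3LYP/def2-SVP stands for the gap at B3LYP-D3(BJ)/def2-SVP, give or take 0.1 kcal/mol in eight cases of ten; a barrier by itself moves by 0.6 kcal/mol in the median, at least twice as far as a gap (0.1 kcal/mol); what is counted is what the change of level does to a pair's gap, not the error of either level.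

The gap of this pair moves by 0.4 kcal/mol, which lies beyond the 0.1 kcal/mol that covers eight cases of ten; and the order stands: the lower barrier is the 3-furyl member's at B3LYP/def2-SVP and at B3LYP-D3(BJ)/def2-SVP.

How often such an estimate holds was counted on some computed cases of the class; for further cases it may hold less often.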